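`CC(C)C[C:8]1=[CH:3][CH2:7]S[CH2:9]1`

I start with what is drawn. The ring has five members: C8, C3, C7, the sulfur atom and C9. C7 and C9 are the two ring carbons bonded to sulfur, and each carries two hydrogens. H7 sits on C7. H9 sits on C9. C3 bears one hydrogen and is double bonded to C8. C8 bears the isobutyl group, a saturated chain, and C8 is also bonded to C9. So the chain stands next to one reacting carbon, C9, and two bonds away from the other, C7.

The step as drawn: `CC(C)C[C:8]1=[CH:3][CH2:7]S[CH2:9]1>>CC(C)C[c:8]1[cH:3][cH:7]s[cH:9]1.[H][H]`.

As drawn, from left to right, this step is a loss of dihydrogen from a five-membered ring (a 1,4-elimination across the ring).

I read the bonds off. H7-H9 forms. H7-C7 breaks. C9-H9 breaks. In the ring, C7-C3 rises to a double bond, C8-C9 rises to a double bond, and C3-C8 drops to a single bond.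

What would one expect from these structures alone? The forecaster reasoned that the two hydrogens would leave and join in one event. It expected one transition state with no hidden intermediate and no second stage. The forecaster judged that a saturated chain at a non-reacting carbon would have a small effect. It concluded that the two carbon-hydrogen bonds would break in step. The forecaster expected the transition state to sit near the middle of the path. It reasoned that two strong carbon-hydrogen bonds would have to stretch a long way before the new hydrogen-hydrogen bond paid anything back. It guessed a barrier from that.

Now I turn to the calculation. The setting, unless another is named: electronic energy, B3LYP-D3(BJ)/def2-SVP, the gas phase, with a barrier measured from the minimum at the reactant end of the path. The charges are IAO charges and the bond orders are of Wiberg's kind, in the IAO basis. I look at H7-H9, H7-C7 and C9-H9. 3% of the way along the stretch of the path in which the bonds change, the electronic energy at B3LYP-D3(BJ)/def2-SVP in the gas phase lies 30.8 kcal/mol above the minimum at the reactant end of the path; H7-H9 measures 1.57 Å (bond order 0.05), H7-C7 measures 1.20 Å (0.87), C9-H9 measures 1.20 Å (0.87).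

Where does the transition state lie? The transition state lies at 36% of the stretch of the path in which the bonds change. As for its place, the blind forecast that the transition state would be central holds: judged by how far the bond changes have come at the transition state, 50% on average (under 40% early, over 60% late), the transition state is central; the per cent of the stretch says where it lies on the way, which is another measure.

How high is that point? The calculation finds a barrier of 63.5 kcal/mol at ωB97M-V/def2-TZVP//B3LYP-D3(BJ)/def2-SVP in the gas phase, in electronic energy, above the minimum at the reactant end of the path. I set beside it a barrier of 60.4 kcal/mol at B3LYP-D3(BJ)/def2-SVP in the gas phase, in electronic energy, above the minimum at the reactant end of the path. The blind forecast of 50.0 kcal/mol for the barrier in electronic energy above the minimum at the reactant end of the path at B3LYP-D3(BJ)/def2-SVP in the gas phase came out 10.4 kcal/mol too low.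

Next I compare the two bonds to carbon. Do C9-H9 and H7-C7 change together? Along the path C9-H9 and H7-C7 change together. How do they stand at the transition state? At the transition state, C9-H9 and H7-C7 are about equally far along. The blind forecast that the two bonds would change together along the path is left without a verdict here.

The shape of the path: the forecast that the path would run in one stage holds: along the path the bonds change in one stage.

I go on with H7-H9, H7-C7 and C9-H9. 98% of the way along the stretch of the path in which the bonds change, the electronic energy at B3LYP-D3(BJ)/def2-SVP in the gas phase lies 35.1 kcal/mol above the minimum at the reactant end of the path; H7-H9 measures 0.77 Å (bond order 0.93), H7-C7 measures 2.15 Å (0.04), C9-H9 measures 2.14 Å (0.05). From the point at 98% of that stretch the energy has 19.8 kcal/mol yet to fall to the minimum at the product end of the path. The calculation gives a 15.3 kcal/mol reaction energy at B3LYP-D3(BJ)/def2-SVP in the gas phase, in electronic energy, between the minima at the two ends of the path.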